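`C/[CH:1]=[CH:2]/[CH:5]=[CH:6]/COC/[CH:7]=[CH:3]/F`

As drawn, C1 carries a methyl group, C3 carries a fluorine, and C6 and C7 each carry one methylene end of a methylene-oxygen-methylene tether. The whole step: `C/[CH:1]=[CH:2]/[CH:5]=[CH:6]/COC/[CH:7]=[CH:3]/F>>C[C@@H:1]1[CH:2]=[CH:5][C@@H:6]2COC[C@@H:7]2[C@H:3]1F`. The chain C1, C2, C5, C6 is a conjugated diene, and C7 and C3 share the other double bond. As drawn, from left to right, this step is an intramolecular Diels-Alder reaction. Two bonds form, C1-C3 and C6-C7. C2-C5 rises to a double bond, while C1-C2, C5-C6 and C3-C7 each drop to a single bond. The product has a six-membered carbon ring fused to a five-membered ring that holds the oxygen.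

The forecaster reasoned that the short tether would cost energy on the way to the saddle point. It reasoned that the diene would have to be forced into its s-cis form. The forecaster judged the fluorine a weak activator of its double bond. The forecaster expected the barrier to sit above that of an unactivated intermolecular case. For the product, the forecaster reasoned that trading two pi bonds for two sigma bonds should release a great deal of energy. It expected the lost conjugation and the new fused rings to give some of that back.

The saddle point here is the cis one. Now a number for the climb. The setting, unless another is named: electronic energy, ωB97M-V/def2-TZVP//B3LYP-D3(BJ)/def2-SVP, the gas phase, with a barrier measured from the reactant at its lowest located minimum. The calculation arrives at a 28.1 kcal/mol barrier in electronic energy above the reactant at its lowest located minimum at ωB97M-V/def2-TZVP//B3LYP-D3(BJ)/def2-SVP in the gas phase. On the height of the climb, the blind forecast of 24.5 kcal/mol for the barrier in electronic energy above the reactant at its lowest located minimum at ωB97M-V/def2-TZVP//B3LYP-D3(BJ)/def2-SVP in the gas phase was 3.6 kcal/mol too low.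

Now the kinds of energy, one at a time. Zero-point energy brings a 28.8 kcal/mol barrier in electronic energy with zero-point energy above the reactant at its lowest located minimum at ωB97M-V/def2-TZVP//B3LYP-D3(BJ)/def2-SVP in the gas phase.

The enthalpy of activation is the enthalpy of the saddle point minus that of the reactant, so it carries the vibrational and thermal terms on top of the electronic energy. Here that means a 27.5 kcal/mol barrier in enthalpy above the reactant at its lowest located minimum at ωB97M-V/def2-TZVP//B3LYP-D3(BJ)/def2-SVP in the gas phase.

Free energy brings a 31.8 kcal/mol barrier in free energy (harmonic, 1 atm) above the reactant at its lowest located minimum at ωB97M-V/def2-TZVP//B3LYP-D3(BJ)/def2-SVP in the gas phase. With the low modes handled after Grimme and the standard state changed, the free energy comes to a 30.9 kcal/mol barrier in free energy (low modes after Grimme, 1 M) above the reactant at its lowest located minimum at ωB97M-V/def2-TZVP//B3LYP-D3(BJ)/def2-SVP in the gas phase.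

Next the geometries stay put and the level changes. Side by side, the barrier in electronic energy above the reactant at its lowest located minimum in the gas phase, always with the saddle point and the minima on both sides as optimised at B3LYP-D3(BJ)/def2-SVP, comes to 23.6 kcal/mol at B3LYP-D3(BJ)/def2-SVP, 26.3 kcal/mol at M06-2X/6-311+G(d,p), 25.1 kcal/mol at M06-2X/6-31G(d), 27.4 kcal/mol at ωB97X-D/def2-SVP and 28.1 kcal/mol at ωB97M-V/def2-TZVP.

Continuum solvent comes last. At B3LYP-D3(BJ)/def2-SVP, in electronic energy, the SMD (solvation model based on density) continuum model of acetonitrile in place of the gas phase moves the barrier, counted from the reactant at its lowest located minimum, by 0.4 kcal/mol: the two values count as about the same.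

Now the far end of the step. The path ends with a reaction energy of -44.8 kcal/mol in electronic energy between the minima at the two ends of the path at ωB97M-V/def2-TZVP//B3LYP-D3(BJ)/def2-SVP in the gas phase. Next comes a reaction energy of -42.9 kcal/mol in electronic energy between the reactant and the product, each at its lowest located minimum at ωB97M-V/def2-TZVP//B3LYP-D3(BJ)/def2-SVP in the gas phase. The blind forecast of -36.0 kcal/mol for the reaction energy in electronic energy between the reactant and the product, each at its lowest located minimum at ωB97M-V/def2-TZVP//B3LYP-D3(BJ)/def2-SVP in the gas phase was 6.9 kcal/mol too high.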